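All the forecaster could see was the drawn reaction, the list of bonds that change, the level and the medium; every computed number stayed hidden from it. The reaction on the page is `C=[CH:3][CH:1]=O.C/[CH:2]=[CH:8]\O>>C=[CH:3][C@@H:2](C)[C@@H:8](O)[CH:1]=O`. Partner A is `C=[CH:3][CH:1]=O`, which bears C1 and C3, and partner B is `C/[CH:2]=[CH:8]\O`, which bears C2 and C8. Partner A is a small aldehyde with a vinyl group on it: C1 is the aldehyde carbon, C3 is the inner vinyl carbon, and a single bond joins the two. Partner B has a double bond between C2 and C8, with the methyl group on C2 and the hydroxyl group on C8. In the product, C2 carries the methyl group and the vinyl group, and C8 carries the hydroxyl group and the aldehyde group. Reading across the arrow, C1-C3 breaks, C2-C3 and C8-C1 form, and C8-C2 drops to a single bond, all in the same step.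

The forecaster reasoned that four atoms changing their bonding in a single event would make a four-membered ring of carbons at the transition state. It argued that this ring would have no favourable orbital phase relationship, and that the barrier should stand above those of normal cycloadditions and pericyclic shifts. The forecaster judged that the substituents would help only modestly. The forecaster thought the hydroxyl group on C8 would make C2 the nucleophilic end of the enol, and it mistook C3 for the electrophilic carbon of partner A, whose electrophilic sites are in fact the aldehyde carbon C1 and the terminal vinyl carbon. It concluded that C2-C3 should run slightly ahead of C8-C1. The forecaster reasoned that the step would release a moderate amount of energy, and that the transition state should then sit near the middle of the path. The forecaster pictured both forming bonds as still long at the transition state, with C2-C3 the shorter of the two.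

Now to the calculation, and to the height of the climb. The level is ωB97M-V/def2-TZVP//B3LYP-D3(BJ)/def2-SVP in the gas phase and the energies are given in electronic energy, unless something else is named; a barrier is counted from the separated molecules. The climb can be split between the two partners and the contact between them. The 40.9 kcal/mol of electronic energy to distort partner A, the 22.1 kcal/mol of electronic energy to distort partner B and the electronic interaction energy of -1.0 kcal/mol between them add up to the barrier of 62.0 kcal/mol in electronic energy above the separated molecules at B3LYP-D3(BJ)/def2-SVP in the gas phase. The main figure for the step is a barrier in electronic energy above the separated molecules at ωB97M-V/def2-TZVP//B3LYP-D3(BJ)/def2-SVP in the gas phase that comes to 66.5 kcal/mol, and the blind forecast of 55.0 kcal/mol for the barrier in electronic energy above the separated molecules at ωB97M-V/def2-TZVP//B3LYP-D3(BJ)/def2-SVP in the gas phase came out 11.5 kcal/mol too low.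

Next comes the ring of four carbons at the saddle point, taken one bond at a time. The optimised structure has a C8-C1 distance of 1.65 Å at the transition state, and the forecast of 2.22 Å for C8-C1 came out 0.57 Å too long. Further down the path comes a C8-C1 distance of 1.52 Å at the product end of the path. The other new bond comes in with a C2-C3 distance of 2.07 Å at the transition state. The forecast of 2.12 Å for C2-C3 came out 0.05 Å too long, which counts as a hit. Along the path from there comes a C2-C3 distance of 1.51 Å at the product end of the path. The bond that breaks starts from a C1-C3 distance of 1.47 Å at the reactant end of the path and then stands at a C1-C3 distance of 1.67 Å at the transition state.

Lengths are only the outline of the ring, so the electrons come next. By bond order is meant the Wiberg bond order in the IAO basis, by charge the IAO charge, at B3LYP-D3(BJ)/def2-SVP. Which way does charge travel between the two molecules? Looking at the frontier orbitals, the gap from the HOMO of partner B to the LUMO of partner A at B3LYP-D3(BJ)/def2-SVP, 3.9 eV, is smaller than the gap from the HOMO of partner A to the LUMO of partner B at B3LYP-D3(BJ)/def2-SVP, 8.2 eV. At the saddle point, partner B has given up 0.26 e of charge at the transition state, and partner A has taken up 0.26 e of charge at the transition state.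

Now the bonds themselves. The two new bonds show C8-C1 with a bond order of 0.74 at the transition state and C2-C3 with a bond order of 0.36. The two bonds of the starting molecules show C1-C3 with a bond order of 0.73 and C8-C2 with a bond order of 1.10. How far has each one come on its way? C8-C1 has covered 78% of the way to its product bond order, while C2-C3 has covered 36% of the way to its product bond order. The forecast that C2-C3 would run slightly ahead of C8-C1 does not hold. For the bond that breaks, C1-C3 has covered 32% of the way to its product bond order. Along the path C8-C1 changes before C2-C3, and along the path C8-C1 changes before C1-C3. On average the three forming and breaking bonds stand at 49% of their change in bond order at the transition state, with a synchronicity of 0.70 at the transition state. Turning to the overall look of the saddle point, the blind forecast that the transition state would be central holds: the saddle point is central.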